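In `O=C1CC[N+:6](=[CH2:4])[N-:9]1.C/[CH:8]=[CH:7]/C=O>>C[C@H:8]1[N:9]2C(=O)CC[N:6]2[CH2:4][C@@H:7]1C=O` the bonds to make are C4-C7 and N9-C8. No bond breaks outright. C4-N6 drops to a single bond, and C7-C8 drops to a single bond. The step drawn here, read from left to right, is a 1,3-dipolar cycloaddition of an azomethine imine to an alkene.

Look at what each partner brings. In `[CH2:4]=[N+:6]1CCC(=O)[N-:9]1` the methylene end C4 hangs on the positive nitrogen N6, and the negative nitrogen N9 stands beside the ring carbonyl. In `C/[CH:8]=[CH:7]/C=O` a methyl group sits on C8 and a formyl group on C7. So the methylene carbon bonds to the carbon carrying the formyl group, and the negative nitrogen bonds to the carbon carrying the methyl group. The product `C[C@@H]1[C@@H](C=O)CN2CCC(=O)N12` keeps the old five-membered ring and gains a second one, and the two rings share the nitrogen-nitrogen bond.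

The saddle point and the minima on both sides were optimised at B3LYP-D3(BJ)/def2-SVP in the gas phase, and that saddle point is exo, with the formyl group s-trans to the reacting C7-C8 double bond. How high is the barrier, how much energy does the step release, and how far do those figures differ when other levels are applied to the same structures?

For a start, unless the sentence names something else, read every energy as electronic energy at B3LYP-D3(BJ)/def2-SVP in the gas phase and every barrier as measured from the separated molecules. The calculation gives a barrier that comes to 3.4 kcal/mol above the separated molecules, in electronic energy at B3LYP-D3(BJ)/def2-SVP in the gas phase. For the full step it has a reaction energy that comes to -38.0 kcal/mol between the separate, relaxed molecules of the two sides, in electronic energy at B3LYP-D3(BJ)/def2-SVP in the gas phase.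

Every other level is a single point on those structures. What does B3LYP/def2-SVP make of them? It assigns the step a barrier that comes to 13.2 kcal/mol above the separated molecules, in electronic energy at B3LYP/def2-SVP//B3LYP-D3(BJ)/def2-SVP in the gas phase. Its figure for the full step is a reaction energy that comes to -30.0 kcal/mol between the separate, relaxed molecules of the two sides, in electronic energy at B3LYP/def2-SVP//B3LYP-D3(BJ)/def2-SVP in the gas phase. With B3LYP-D3(BJ)/def2-SVP as the reference, B3LYP/def2-SVP//B3LYP-D3(BJ)/def2-SVP gives a barrier, counted from the separated molecules, that is 9.8 kcal/mol higher, in electronic energy in the gas phase.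

Now the same method with another basis set, B3LYP/6-31G(d). Here the step has a barrier that comes to 13.1 kcal/mol above the separated molecules, in electronic energy at B3LYP/6-31G(d)//B3LYP-D3(BJ)/def2-SVP in the gas phase. From start to finish there is a reaction energy that comes to -28.4 kcal/mol between the separate, relaxed molecules of the two sides, in electronic energy at B3LYP/6-31G(d)//B3LYP-D3(BJ)/def2-SVP in the gas phase. With B3LYP-D3(BJ)/def2-SVP as the reference, B3LYP/6-31G(d)//B3LYP-D3(BJ)/def2-SVP gives a barrier, counted from the separated molecules, that is 9.7 kcal/mol higher, in electronic energy in the gas phase.

What about M06-2X/def2-TZVP? This single point yields a barrier that comes to 8.8 kcal/mol above the separated molecules, in electronic energy at M06-2X/def2-TZVP//B3LYP-D3(BJ)/def2-SVP in the gas phase. The full step carries a reaction energy that comes to -37.6 kcal/mol between the separate, relaxed molecules of the two sides, in electronic energy at M06-2X/def2-TZVP//B3LYP-D3(BJ)/def2-SVP in the gas phase. With B3LYP-D3(BJ)/def2-SVP as the reference, M06-2X/def2-TZVP//B3LYP-D3(BJ)/def2-SVP gives a barrier, counted from the separated molecules, that is 5.4 kcal/mol higher, in electronic energy in the gas phase.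

Two levels remain, which share a name and differ in basis set. One of them returns a barrier that comes to 7.4 kcal/mol above the separated molecules, in electronic energy at ωB97X-D/6-311+G(d,p)//B3LYP-D3(BJ)/def2-SVP in the gas phase. Beside it stands a reaction energy that comes to -41.4 kcal/mol between the separate, relaxed molecules of the two sides, in electronic energy at ωB97X-D/6-311+G(d,p)//B3LYP-D3(BJ)/def2-SVP in the gas phase. With B3LYP-D3(BJ)/def2-SVP as the reference, ωB97X-D/6-311+G(d,p)//B3LYP-D3(BJ)/def2-SVP gives a barrier, counted from the separated molecules, that is 4.0 kcal/mol higher, in electronic energy in the gas phase.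

The other assigns a barrier that comes to 9.9 kcal/mol above the separated molecules, in electronic energy at ωB97X-D/def2-TZVP//B3LYP-D3(BJ)/def2-SVP in the gas phase. For the full step it has a reaction energy that comes to -38.8 kcal/mol between the separate, relaxed molecules of the two sides, in electronic energy at ωB97X-D/def2-TZVP//B3LYP-D3(BJ)/def2-SVP in the gas phase. With B3LYP-D3(BJ)/def2-SVP as the reference, ωB97X-D/def2-TZVP//B3LYP-D3(BJ)/def2-SVP gives a barrier, counted from the separated molecules, that is 6.5 kcal/mol higher, in electronic energy in the gas phase.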